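Which groups stand on the reacting atoms of `N#CC[N:7]=[N+:6]=[N-:2].COC[C:4]#[CH:1]>>COC[c:4]1[n:7](CC#N)[n:6][n:2][cH:1]1`? In the azide, N7 carries a methylene that leads on to a cyano group. N6 is the central nitrogen, with the formal plus charge, and N2 is the terminal nitrogen, with the formal minus charge. In the alkyne, C1 is the terminal carbon and carries a hydrogen. C4 carries a methylene joined to an ether oxygen, and that oxygen bears a methyl group.

Which end of the azide meets which end of the alkyne? The product `COC[c:4]1[cH:1][n:2][n:6][n:7]1CC#N` settles this. N7, the nitrogen with the cyanomethyl group, meets C4, the carbon with the methoxymethyl group. N2, the terminal nitrogen, meets C1, the carbon with the hydrogen. N7-C4 forms and N2-C1 forms, both in the same step.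

What ring results? The product is a triazole, a five-membered ring of three nitrogens and two carbons. Walking round it, one passes N7, N6, N2, C1 and C4, and then returns to N7. The cyanomethyl group stays on N7 and the methoxymethyl group stays on C4, so these two groups stand on neighbouring ring atoms. C1 keeps its hydrogen.

What becomes of the bonds already present? C4-C1 is a triple bond in the alkyne and a ring bond in the product. N7-N6 and N6-N2 are double bonds in the azide as drawn and ring bonds in the product. The atoms of each pair stay joined. The drawn product carries no formal charge. The cyano group and the ether oxygen stand outside the ring, and their bonds stay as drawn.

How high is the barrier of this step? Each number in a solvent rests on single points at the gas-phase geometries, in electronic energy at B3LYP-D3(BJ)/def2-SVP, and is set against the gas phase; the barrier is counted from the complex of the two partners; up to 0.5 kcal/mol counts as about the same. In the calculation, the azide and the alkyne face a barrier of 17.6 kcal/mol in the gas phase. With the conductor-like model, acetonitrile raises the barrier by 0.5 kcal/mol; toluene raises it by 0.3 kcal/mol: both count as about the same as in the gas phase. With SMD, acetonitrile raises the barrier by 0.2 kcal/mol; toluene lowers it by 0.4 kcal/mol: both count as about the same as in the gas phase. Between the conductor-like model and SMD the barrier differs most for toluene: by 0.7 kcal/mol, SMD's being the lower.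

Which atoms carry the charge that shifts along the path? By charge is meant the IAO charge. The labelled atoms are N7, N6 and N2 of the azide and C4 and C1 of the alkyne: at them N7-C4 and N2-C1 form, and N7-N6, N6-N2 and C4-C1 drop in bond order. The labelled atoms bear 0.24 e less charge, whatever its sign, at the transition state than at the reactant end of the path. Of every 100 steps computed alike whose labelled atoms bear over 0.10 e less charge, signs aside, at the transition state, acetonitrile in the conductor-like model lowers the barrier in 31, leaves it about the same in 36 and raises it in 33: this step is one of the 36 with about the same barrier; in SMD acetonitrile leaves this step's barrier about the same.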